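How high is the barrier when a cobalt hydride meets the alkene it holds? Here is the step, start and end in one drawing: `[CoH:5]<-1(<-[CH:1](=[CH2:2]1)CCN(c1c(cccc1Br)Br)C1NCCN=1)(<-[P:3](C)(C)C)(<-[C-]#[O+])<-[C-]#[O+]>>[Co:5](<-[P:3](C)(C)C)(<-[C-]#[O+])(<-[C-]#[O+])[CH2:2][CH2:1]CCN(c1c(cccc1Br)Br)C1=NCCN1`

As drawn, the step is an insertion of an alkene into a cobalt-hydrogen bond that gives the linear alkyl. Reading the start, Co5 carries H5 and holds the alkene C1-C2 side-on. In the starting complex Co5 carries trimethylphosphine and two carbon monoxide ligands. The alkene is tethered: C1 carries a chain ending at a nitrogen, and that nitrogen bears a dibromophenyl ring and a cyclic amidine. In the end drawing, C2 is bonded to Co5 as a methylene group, and C1 carries the former H5.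

A neural network potential named OrbMol v2 supplied the energies and structures; OrbMol v2 aims to copy ωB97M-V/def2-TZVPD, and a small network trained at this level on like steps corrected energies and geometries alike. C1-H5 forms while Co5-H5 and Co5-C1 turn into an agostic contact.

The drawing leaves several things open. Does the metal keep any contact with the new bond? At the end H5 and C1 are held by Co5 in an agostic contact, which the drawing does not show. Where does the phosphine stand relative to H5? At the start P3 stands opposite H5 on Co5, and at the end it stands beside H5. How does the alkene lie against the metal hydride? The alkene starts turned across the bond from Co5 to H5 and has not fully lined up at the transition state. Which spin state applies? All three points were treated with paired spins, as a singlet. How many ligand arrangements went in? One arrangement of the ligands was computed. What about other sites on the molecule? No other reactive group of the molecule was examined.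

Now the shape, one bond at a time. Co5-H5 is 1.46 Å at the outset, 1.50 Å at the top and 1.71 Å at the finish. At the outset Co5-C1 is 2.08 Å, at the top 2.10 Å, at the finish 2.21 Å. At the outset C1-C2 is 1.40 Å, at the top 1.42 Å, at the finish 1.50 Å. Co5-C2 is 2.03 Å at the top and 1.96 Å at the finish. C1-H5 passes from 1.61 Å at the top to 1.18 Å at the finish. The angle C2-Co5-H5 measures 84° at the top, and the angle Co5-H5-C1 is 85° at the top.

Last come the energies.

Barriers count from the starting minimum, in gas-phase electronic energy. The step passes over a saddle point 10.5 kcal/mol above the start. The barrier belongs to one starting conformer. The end lies 2.4 kcal/mol above the start. Electronic energies include no zero-point energy, while a hydrogen moves in this step. Which carbon ends on cobalt was set by the drawing and not found by the calculation.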